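How far does the barrier of `O=[C:4]=[C:9](C1OCCO1)C1OCCO1.FC(F)(F)[C:2]#[CH:3]>>O=[C:4]1[C:9](C2OCCO2)(C2OCCO2)[C:2](C(F)(F)F)=[CH:3]1` move between the two kinds of calculation, and what do I allow for on a next step of this class?

Two bonds have to be made, C9-C2 and C4-C3. The step drawn here, read from left to right, is a [2+2] cycloaddition of a ketene with an alkyne to a cyclobutenone.

Take the ketene. Its chain runs from the oxygen through C4 to C9: C4 carries that oxygen by a double bond and is double-bonded to C9 as well. C9 bears two identical substituents, each a five-membered ring of three carbons and two oxygens, attached through the ring carbon that stands between the two oxygens. The alkyne is a three-carbon molecule with a terminal triple bond between C2 and C3. C3 carries a hydrogen, and C2 carries the trifluoromethyl group.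

The labels fix which ends meet. C9, the ketene carbon with the two ring substituents, joins C2, the alkyne carbon with the trifluoromethyl group. C4, the carbonyl carbon, joins C3, the alkyne carbon with the hydrogen. C9-C4 drops to a single bond, and the triple bond C3-C2 drops to a double bond. No bond breaks outright in the drawing. New in the product is a four-membered carbon ring of C4, C9, C2 and C3, with a ketone at C4 and a ring double bond between C2 and C3. C9 now has four carbon neighbours.

Counted from the separated molecules: electronic energies, gas phase, geometries from B3LYP-D3(BJ)/def2-SVP throughout. The barrier of this step: 37.6 kcal/mol at B3LYP/def2-SVP; 28.0 kcal/mol at B3LYP-D3(BJ)/def2-SVP; the move, -9.6 kcal/mol. The median move among 102 steps of its class computed alike is -6.8 kcal/mol; eight of ten are found in the span from -9.3 kcal/mol to -4.7 kcal/mol: this step lies under the lower end of that span. The B3LYP-D3(BJ)/def2-SVP barrier of a next step computed alike is estimated from its B3LYP/def2-SVP barrier by adding the class's median, and 2.5 kcal/mol is the allowance: among the steps counted the allowance covered eight of ten or more. Left as they are, this step's two barriers are 9.6 kcal/mol apart; counting the median in, the sum is 30.8 kcal/mol, the distance 2.8 kcal/mol: outside the allowance. None of the 102 steps counted is this step. B3LYP-D3(BJ)/def2-SVP puts this step's barrier too low: on the same geometries ωB97M-V/def2-TZVP gives 38.2 kcal/mol.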